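Let us begin with the bonds. Furan, `o1[cH:5][cH:6][cH:7][cH:1]1`, meets methacrylonitrile, `C[C:3](C#N)=[CH2:2]`, and you can read off the drawn structures what has to happen. C5-C2 forms and C1-C3 forms. Inside the furan, C5-C6 drops to a single bond, C7-C1 drops to a single bond, and C6-C7 rises to a double bond. In the alkene, C2-C3 drops to a single bond. Nothing is broken outright. The whole change, written out, is `o1[cH:5][cH:6][cH:7][cH:1]1.C[C:3](C#N)=[CH2:2]>>C[C@:3]1(C#N)[C@@H:1]2O[C@@H:5]([CH:6]=[CH:7]2)[CH2:2]1`.

Look at the two ends of the alkene. C2 is a plain methylene end. C3 carries a methyl group and a cyano group. The furan carbons C5 and C1 both sit next to the ring oxygen, and in the furan as drawn they are alike. In the product the oxygen bridges C1 and C5, and C3 has become a stereocentre.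

Where is the fork, then? The bonds are the same in both paths. The paths go by the names endo and exo, and at each transition state the reacting atoms form a ring of six atoms. The endo path ends at `C[C@@:3]1(C#N)[CH2:2][C@@H:5]2[CH:6]=[CH:7][C@H:1]1O2`, the exo path at `C[C@:3]1(C#N)[CH2:2][C@@H:5]2[CH:6]=[CH:7][C@H:1]1O2`. You see that the two products differ only in the configuration at C3.

That leaves you with questions. How long are the two new bonds at each saddle point? Has one of them come further than the other? How high is each barrier from the common zero? And which product lies where in energy?

Take the endo path. Its optimised saddle point shows that C5-C2 at the endo transition state, 1.96 Å, is shorter than C1-C3, 2.33 Å.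

Now the exo path. Here C1-C3 at the exo transition state, 2.37 Å, is longer than C5-C2, 1.93 Å. Length is one measure of a bond; how far it has changed is another, and for that you need a definition: by bond order is meant the Wiberg bond order in the IAO basis, at B3LYP-D3(BJ)/def2-SVP. With that in hand, at the exo transition state, C5-C2 is further along than C1-C3.

Where on the way from reactants to product do these saddle points sit? By the computed bond orders, the transition state is central in both paths.

Now you need energies, and a convention comes with them: unless something else is named, an energy here is an electronic energy at ωB97M-V/def2-TZVP on geometries from B3LYP-D3(BJ)/def2-SVP in the gas phase, and a barrier is counted from the separated molecules. How high are the barriers? The calculation finds that the barrier in electronic energy above the separated molecules at ωB97M-V/def2-TZVP//B3LYP-D3(BJ)/def2-SVP in the gas phase on the endo path, 21.1 kcal/mol, and that on the exo path, 21.7 kcal/mol, are about the same. As for the gap itself, the barrier in electronic energy above the separated molecules at ωB97M-V/def2-TZVP//B3LYP-D3(BJ)/def2-SVP in the gas phase of the exo path and that of the endo path lie 0.6 kcal/mol apart, which counts as about the same.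

What sets the two transition states apart? Put the bond at the substituted carbon C3 side by side in the two geometries: C1-C3 at the exo transition state, 2.37 Å, is longer than that bond at the endo transition state, 2.33 Å. For the other measures of the two saddle points, the two paths are about the same in the mean share of their change in bond order that the two forming bonds have made and the synchronicity, all at the transition state.

What about the products? Both are bicyclic ethers with the same skeleton, and the computed result is that the reaction energy in electronic energy between the separate, relaxed molecules of the two sides at ωB97M-V/def2-TZVP//B3LYP-D3(BJ)/def2-SVP in the gas phase on the exo path, -11.7 kcal/mol, is higher than that on the endo path, -13.2 kcal/mol.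

Does the comparison of barriers look different at the level of the geometries themselves? There, the barrier in electronic energy above the separated molecules at B3LYP-D3(BJ)/def2-SVP in the gas phase on the endo path, 17.3 kcal/mol, and that on the exo path, 17.8 kcal/mol, are about the same.

And the verdict on the fork? In the calculation, the endo path and the exo path lie too close to name a winner.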